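From `C1C[C:6](=[O+:5][O-:7])C1.CC1([SH:9])CC1>>CC1([S:9][C:6]2([O:5][OH:7])CCC2)CC1`, the bonds to make are C6-S9 and O7-H9, and the bond to break is S9-H9. As drawn, from left to right, this step is an addition of the S-H bond of a single thiol molecule across a carbonyl oxide, computed in the gas phase. On the left, `[O-:7][O+:5]=[C:6]1CCC1` is the carbonyl oxide: C6 is a member of a four-membered carbon ring, bears no hydrogen, and is double-bonded to O5. O5 carries the formal plus charge and is singly bonded to O7, the terminal oxygen, which carries the formal minus charge. The thiol partner is `CC1([SH:9])CC1`: S9 is bonded to a carbon of a three-membered ring, and that ring carbon also bears a methyl group. H9 passes from S9 to O7. On the right stands one neutral molecule, `CC1([S:9][C:6]2([O:5][OH:7])CCC2)CC1`, with both formal charges gone. C6-O5 drops to a single bond. C6 now has four single bonds: two to its ring carbons, one to S9, one to O5. O5 links C6 to O7, and with the former H9 on O7 that makes a hydroperoxy group on C6. S9 bridges C6 and the methyl-bearing carbon of the three-membered ring, a sulfide link between the two rings. A reaction energy is the difference between the separate, relaxed molecules of the two sides; all energies are electronic energies in the gas phase; the two levels differ in how the energy is computed, not in the structures: the geometries are those of B3LYP-D3(BJ)/def2-SVP. This step's reaction energy reads -40.7 kcal/mol at B3LYP/def2-SVP and -49.1 kcal/mol at B3LYP-D3(BJ)/def2-SVP; the shift is -8.4 kcal/mol. For this class (92 counted steps), the median shift is -8.5 kcal/mol, with eight of ten between -9.9 kcal/mol and -7.4 kcal/mol; among those counted, this step lies inside that span. With a further step of this class in hand, the estimate of the reaction energy at B3LYP-D3(BJ)/def2-SVP is the value at B3LYP/def2-SVP less 8.5 kcal/mol; 1.4 kcal/mol is the margin, that span's farthest reach from its median; what the margin covers is the shift's spread among the counted steps, not the error of either level. Applied to this step, the rule turns -40.7 kcal/mol into -49.2 kcal/mol (less 8.5 kcal/mol), against -49.1 kcal/mol at B3LYP-D3(BJ)/def2-SVP, 0.1 kcal/mol away, inside the margin; if the 8.5 kcal/mol is left out, the gap comes to 8.4 kcal/mol.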